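`Br/[CH:3]=[CH:6]/[CH:9]=[CH2:5].C1CC1[CH:7]=[O:2]`

The question is which atoms of the two molecules become bonded in this step, and how the step stands within its class. Bromine sits on C3, one end of the diene chain, and the other end, C5, is a methylene carbon; C7, the aldehyde carbon, carries a cyclopropyl ring and one hydrogen and is double-bonded to O2, as drawn in `Br/[CH:3]=[CH:6]/[CH:9]=[CH2:5].C1CC1[CH:7]=[O:2]>>Br[C@@H:3]1[CH:6]=[CH:9][CH2:5][O:2][C@H:7]1C1CC1`. As drawn, from left to right, this step is a hetero-Diels-Alder reaction of a diene with a heterodienophile. On the left stand two molecules: cyclopropanecarbaldehyde and the bromodiene, a chain of four carbons, C3, C6, C9 and C5, with double bonds between C3 and C6 and between C9 and C5, the one at C3 drawn E. On the right stands one molecule, a dihydropyran, whose six-membered ring holds five carbons and one oxygen. Two bonds are new on the product side: C3-C7 forms between the bromine-bearing carbon and the aldehyde carbon, and C5-O2 forms between the methylene end and the oxygen. C7-O2 drops to a single bond, as do C3-C6 and C9-C5, and C6-C9 rises to a double bond. In the product, C3 and C7 are stereocentres, each drawn with a defined configuration. The geometries come from B3LYP-D3(BJ)/def2-SVP and stay the same at both levels; by reaction energy is meant the difference between the separate, relaxed molecules of the two sides; electronic energies in the gas phase are used throughout. For this step the calculation gives a reaction energy of -25.2 kcal/mol at B3LYP-D3(BJ)/def2-SVP and of -18.4 kcal/mol at B3LYP-D3(BJ)/def2-TZVP, a shift of +6.8 kcal/mol. Within the class, over 648 counted steps, the median shift is +6.6 kcal/mol and eight of ten fall between +4.2 kcal/mol and +7.8 kcal/mol; this step is among those counted and lies inside that span. Given a further step of the class, add 6.6 kcal/mol to its reaction energy at B3LYP-D3(BJ)/def2-SVP to estimate the one at B3LYP-D3(BJ)/def2-TZVP, allowing 2.4 kcal/mol, that span's farthest reach from its median; what the margin covers is the shift's spread among the counted steps, not the error of either level. This step by the rule: -25.2 kcal/mol plus 6.6 kcal/mol comes to -18.6 kcal/mol; the value computed at B3LYP-D3(BJ)/def2-TZVP is -18.4 kcal/mol; the difference, 0.2 kcal/mol, is inside the margin. On the same geometries the more reliable ωB97M-V/def2-TZVP gives this step a reaction energy of -26.3 kcal/mol.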